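In the reactant `CO[C:2](=O)[C@@:6]1(C)[CH:5]=[CH:1][CH:8]=[C:9]1OC`, the saturated ring carbon C6 bears a methyl group and the ester group, whose carbonyl carbon is C2. Its ring neighbour C9 carries a methoxy group, and C5, C1 and C8 complete the ring. The change as drawn is `CO[C:2](=O)[C@@:6]1(C)[CH:5]=[CH:1][CH:8]=[C:9]1OC>>CO[C:2](=O)[C@@:9]1(OC)[C:6](C)=[CH:5][CH:1]=[CH:8]1`. The C2-C6 bond breaks and the new C2-C9 bond forms, so C9 in `CO[C:2](=O)[C@:9]1(OC)[CH:8]=[CH:1][CH:5]=[C:6]1C` bears both the methoxy group and the ester group, while the methyl group stays on C6. Within the ring, C6-C5 and C8-C1 rise to double bonds, while C9-C8 and C1-C5 drop to single bonds. The step drawn here, read from left to right, is a [1,5]-sigmatropic shift of an acyl group around a cyclopentadiene ring.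

The forecaster pictured a single bridged transition state with C2 bound partially to C6 and C9. It reasoned that nothing in the structures pointed to an intermediate, so the path should run in one stage. The forecaster argued that the carbonyl group could hold C2 in a delocalised arrangement, so the shift should be easy. The forecaster thought the methoxy group on C9 would raise the electron density at that receiving carbon (probably a mistake, since the group enriches C8 and C5 rather than its own carbon) and lower the barrier noticeably. The forecaster reasoned that the net reaction should be close to thermoneutral, so the transition state should lie roughly midway. It expected the two bonds to change together.

The energies from here on share one convention: the setting, unless another is named: electronic energy, B3LYP-D3(BJ)/def2-SVP, the gas phase, with a barrier measured from the minimum at the reactant end of the path. Likewise, the bond orders are of Wiberg's kind, in the IAO basis. Look to C2 and its two partners, C6 and C9. 1% of the way along the stretch of the path in which the bonds change, the electronic energy at B3LYP-D3(BJ)/def2-SVP in the gas phase lies 11.1 kcal/mol above the minimum at the reactant end of the path; C2-C9 measures 2.25 Å (bond order 0.06), C2-C6 measures 1.57 Å (0.87).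

Where does the transition state lie? The transition state comes at 55% of the stretch of the path in which the bonds change. The blind forecast that the transition state would be central holds: early or late is judged here by the bond orders: on average the two forming and breaking bonds have come 52% of their way at the transition state (early under 40%, late over 60%), which makes it central; the place on the way, in per cent of the stretch, is a second measure.

Do the two bonds at C2 change together? C2-C9 reaches half of its change at 57% of the stretch of the path in which the bonds change, and C2-C6 reaches half of its change at 50% of that stretch. On their sequence, the blind forecast that the two bonds would change together along the path has the numbers leaning against it: they put the breaking of C2-C6 ahead, though not by enough on every measure for a firm call.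

How high is the saddle point? The calculation gives a barrier that comes to 36.3 kcal/mol above the minimum at the reactant end of the path, in electronic energy at ωB97M-V/def2-TZVP//B3LYP-D3(BJ)/def2-SVP in the gas phase. Beside it stands a barrier that comes to 34.0 kcal/mol above the minimum at the reactant end of the path, in electronic energy at B3LYP-D3(BJ)/def2-SVP in the gas phase. The blind forecast of 23.0 kcal/mol for the barrier in electronic energy above the minimum at the reactant end of the path at B3LYP-D3(BJ)/def2-SVP in the gas phase proved 11.0 kcal/mol too low.

Regarding the path as a whole, the blind forecast that the path would run in one stage holds: the path has a single stage.

Return now to C2-C9 and C2-C6 on the far side of the saddle point. 96% of the way along the stretch of the path in which the bonds change, the electronic energy at B3LYP-D3(BJ)/def2-SVP in the gas phase lies 17.6 kcal/mol above the minimum at the reactant end of the path; C2-C9 measures 1.60 Å (bond order 0.83), C2-C6 measures 2.26 Å (0.06). From the point at 96% of that stretch the energy has 8.5 kcal/mol yet to fall to the minimum at the product end of the path. The calculation finds a 9.1 kcal/mol reaction energy between the minima at the two ends of the path, in electronic energy at B3LYP-D3(BJ)/def2-SVP in the gas phase. At this level the reaction is more uphill than the forecaster's guess of close to thermoneutral.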